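The bonds to make and break can be read straight off the drawn step, `O=[C:4]1[CH2:7][CH:6]1O>>O=[C:4]=[CH:7][CH2:6]O`: C6-H7 forms, C7-H7 breaks, C6-C4 breaks, and C7-C4 rises to a double bond. The reactant is a three-membered ring of C4, C6 and C7, with a carbonyl oxygen on C4 and a hydroxyl group on C6. The product is an open chain. C4 carries its oxygen and a double bond to C7, and C6 carries the hydroxyl group and now the former H7 as well. So H7 crosses from C7 to C6 in the same step that opens the ring.

At the saddle point the reacting atoms form a ring of four atoms, C4, C6, C7 and H7. That saddle point and the minima on both sides were optimised at B3LYP-D3(BJ)/def2-SVP, and every other level here is a single point on those same structures. For a chemist planning around such a step, the questions are plain. How high is the climb to that saddle point? How much does the number differ from level to level? How much energy separates the ring from the open chain?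

Barriers are counted from the minimum at the reactant end of the path; unless something else is named they are given in electronic energy, in the gas phase, at B3LYP-D3(BJ)/def2-SVP. Take B3LYP/def2-SVP to start with, the level that differs from the geometry's own by the dispersion term: at B3LYP-D3(BJ)/def2-SVP, in electronic energy, the D3(BJ) dispersion term moves the barrier, counted from the minimum at the reactant end of the path, by 0.5 kcal/mol, which counts as about the same. Next comes ωB97M-V/def2-TZVP, with another functional and another basis set: going from B3LYP-D3(BJ)/def2-SVP to ωB97M-V/def2-TZVP//B3LYP-D3(BJ)/def2-SVP, in electronic energy in the gas phase, moves the barrier, counted from the minimum at the reactant end of the path, by 0.0 kcal/mol, which counts as about the same. Now for the climb on this ring opening itself: in the calculation, the barrier in electronic energy above the minimum at the reactant end of the path in the gas phase, always with the saddle point and the minima on both sides as optimised at B3LYP-D3(BJ)/def2-SVP, comes to 51.1 kcal/mol at B3LYP-D3(BJ)/def2-SVP, 51.5 kcal/mol at B3LYP/def2-SVP and 51.1 kcal/mol at ωB97M-V/def2-TZVP.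

The other end of the path is the open chain, `O=C=CCO`. For the ring going over to that chain, the calculation has a -22.5 kcal/mol reaction energy in electronic energy between the minima at the two ends of the path at B3LYP-D3(BJ)/def2-SVP in the gas phase. Beside it stands a -22.5 kcal/mol reaction energy in electronic energy between the minima at the two ends of the path at B3LYP/def2-SVP//B3LYP-D3(BJ)/def2-SVP in the gas phase. The remaining level yields a -22.3 kcal/mol reaction energy in electronic energy between the minima at the two ends of the path at ωB97M-V/def2-TZVP//B3LYP-D3(BJ)/def2-SVP in the gas phase.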